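I begin with what is drawn. In `Cl[C:4]#[N+:9][O-:1]` the chlorine sits on C4, C4 is bonded to N9, and N9 carries O1. In `CC(C)/[CH:7]=[CH:8]/[N+](=O)[O-]` a double bond joins C7 and C8. C7 bears the isopropyl group. C8 bears the nitro group. The two ends of that double bond carry different groups, and this gives me a fork.

The molecule with the chlorine offers C4 and O1 as its two ends. Each can go to C7 or to C8. I lay it down one way: `Cl[C:4]#[N+:9][O-:1].CC(C)/[CH:7]=[CH:8]/[N+](=O)[O-]>>CC(C)[C@@H:7]1[C:4](Cl)=[N:9][O:1][C@H:8]1[N+](=O)[O-]`. Here C4-C7 forms and O1-C8 forms. The nitro-bearing carbon is now bonded to oxygen, and I call this the nitro-bearing carbon at oxygen path. Then I lay it down the other way: `Cl[C:4]#[N+:9][O-:1].CC(C)/[CH:7]=[CH:8]/[N+](=O)[O-]>>CC(C)[C@H:7]1[O:1][N:9]=[C:4](Cl)[C@@H:8]1[N+](=O)[O-]`. Now C4-C8 forms and O1-C7 forms. This is the nitro-bearing carbon at carbon path. Two bonds form on each path. On each, C7-C8 drops to a single bond and C4-N9 drops from a triple to a double bond. At the transition state the reacting atoms form a ring of five atoms on either path.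

What would one expect from the structures alone? The forecaster reasoned that the nitro group would make C7 the electrophilic end of the alkene. It reasoned that O1 would be the nucleophilic end of the dipole and that C4 would be its electrophilic end. The forecaster expected that O1 would seek C7 and that C4 would seek C8. It argued that this pairing would keep the chlorine away from the isopropyl group. The forecaster judged that the two arguments would reinforce each other. The forecaster expected that the nitro-bearing carbon at carbon path would have the lower barrier.

For the energies, barriers are counted from the separated molecules; unless something else is named they are given in electronic energy, in the gas phase, at ωB97M-V/def2-TZVP//B3LYP-D3(BJ)/def2-SVP. The blind forecast that the nitro-bearing carbon at carbon path would have the lower barrier does not hold: the barrier in electronic energy above the separated molecules at ωB97M-V/def2-TZVP//B3LYP-D3(BJ)/def2-SVP in the gas phase on the nitro-bearing carbon at oxygen path, 8.5 kcal/mol, and that on the nitro-bearing carbon at carbon path, 8.3 kcal/mol, are about the same.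

I pin down the gap next. The barrier in electronic energy above the separated molecules at ωB97M-V/def2-TZVP//B3LYP-D3(BJ)/def2-SVP in the gas phase of the nitro-bearing carbon at carbon path and that of the nitro-bearing carbon at oxygen path lie 0.2 kcal/mol apart, which counts as about the same. The nitro-bearing carbon at carbon path and the nitro-bearing carbon at oxygen path lie too close to name a winner.

Now I go into the transition states themselves. By bond order is meant the Wiberg bond order in the IAO basis, by charge the IAO charge, at B3LYP-D3(BJ)/def2-SVP. The transition state is early in both paths.

I take the two new bonds of one path at a time. Here C4-C7 has covered 28% of the way to its product bond order at the transition state of the nitro-bearing carbon at oxygen path, and O1-C8 has covered 17% of the way to its product bond order. Now I turn to the nitro-bearing carbon at carbon path and its own pair of bonds. C4-C8 has covered 24% of the way to its product bond order at the transition state of the nitro-bearing carbon at carbon path, and O1-C7 has covered 23% of the way to its product bond order. C4-C8 and O1-C7 are about equally far along at the transition state of the nitro-bearing carbon at carbon path.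

Next I read the charges, atom by atom. I begin with C4. The charge on C4 at the transition state of the nitro-bearing carbon at oxygen path, -0.05 e, and that at the transition state of the nitro-bearing carbon at carbon path, -0.05 e, are about the same. For O1 I note a charge of -0.28 e on O1 at the transition state of the nitro-bearing carbon at oxygen path, and beside it stands a charge of -0.30 e on O1 at the transition state of the nitro-bearing carbon at carbon path. The two carbons of the old double bond come next. On one path I find a charge of -0.11 e on C7 at the transition state of the nitro-bearing carbon at oxygen path and a charge of -0.10 e on C8. The other path has a charge of -0.14 e on C8 at the transition state of the nitro-bearing carbon at carbon path and a charge of -0.06 e on C7.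

Now the products. Each holds a ring of five atoms: `CC(C)[C@@H]1C(Cl)=NO[C@H]1[N+](=O)[O-]` and `CC(C)[C@H]1ON=C(Cl)[C@@H]1[N+](=O)[O-]`. I set their energies side by side. The reaction energy in electronic energy between the separate, relaxed molecules of the two sides at ωB97M-V/def2-TZVP//B3LYP-D3(BJ)/def2-SVP in the gas phase on the nitro-bearing carbon at oxygen path, -60.7 kcal/mol, is lower than that on the nitro-bearing carbon at carbon path, -57.8 kcal/mol.

One last look at the two barriers. The barrier in electronic energy above the separated molecules at B3LYP-D3(BJ)/def2-SVP in the gas phase on the nitro-bearing carbon at oxygen path, 3.1 kcal/mol, and that on the nitro-bearing carbon at carbon path, 3.5 kcal/mol, are about the same.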